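Bonds to make and break in `C/[C:4](N)=[N:1]/[CH:3](O)[N:9](C)N>>C[C:4](N)(/[N:1]=[CH:3]/O)[N:9](C)N`: N9-C4 forms and C3-N9 breaks. In this step a carbon-nitrogen bond forms, a carbon-nitrogen bond breaks, a carbon-nitrogen single bond becomes a double bond and a carbon-nitrogen double bond becomes a single bond; the steps of its class, steps that start from one molecule, taken from a public data set and computed anew, all share this pattern of bonds between the same elements. The sorting looks at the changing bonds and at which of them share an atom, at nothing beyond in the molecule; the members hold up to 10 non-hydrogen atoms. The reactant is one open chain, with no ring in it as drawn. At the left end of the drawing, C4 carries a methyl group and an amino group, and a double bond joins it to N1. N1 stands between C4 and C3, joined to C3 by a single bond. C3 carries one hydrogen and a hydroxyl group, and its remaining bond goes to N9. N9 is the substituted end of a hydrazine unit: besides C3 it bears a methyl group and an amino group, and it holds no hydrogen. The amino group on N9 and the one on C4 are separate nitrogens, worth keeping apart when reading the labels. Around N1, C4-N1 drops to a single bond and C3-N1 rises to a double bond. New in the product: C4 bears four single bonds, to its methyl group, its amino group, N1 and N9, and C3 bears a hydrogen, a hydroxyl group and N1 alone. At the saddle point the reacting atoms N9, C4, N1 and C3 form a ring of four atoms. The two barriers told here count from the minimum at the reactant end of the path; in this class one molecule passes through the saddle point; all at B3LYP-D3(BJ)/def2-SVP in the gas phase, the geometries and harmonic frequencies too. No vibration is ever at rest; what all of them keep at absolute zero is the zero-point energy, and its change enters the barrier. A correction of -1.2 kcal/mol leads from this step's barrier of 53.7 kcal/mol in electronic energy to 52.5 kcal/mol with zero-point energy. Four in five of 99 counted steps of the class show a correction from -2.5 kcal/mol to -0.8 kcal/mol, median -1.6 kcal/mol; this step's correction lies inside that range. The rule to carry over: electronic barrier less 1.6 kcal/mol gives the barrier with zero-point energy, within 0.9 kcal/mol for at least four in five counted steps. Here: 53.7 kcal/mol less 1.6 kcal/mol leaves 52.1 kcal/mol, against 52.5 kcal/mol computed: 0.4 kcal/mol apart, inside the margin.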